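`C=[C:2](O)[C:7](=C)[C:6](N)=[O:3]`

Student: What has to happen in this rearrangement, and how high does its barrier come out when the level of theory is changed?

Tutor: Take the bonds in turn. C2-O3 forms and C2-C7 breaks. Those are the only two connections that are made or lost, and everything else is bookkeeping around them. The reactant is `C=[C:2](O)[C:7](=C)[C:6](N)=[O:3]`. In it C2, the carbon that bears the hydroxyl group and a methylene end, is attached to C7, and C7 in turn is attached to the amide carbon C6, whose carbonyl oxygen is O3. The product is `C=[C:2](O)[O:3][C:6](N)=[C:7]=C`. There C2 is attached to O3, so the whole hydroxyvinyl group has moved from carbon to oxygen. As drawn, C6-O3 drops to a single bond and C6-C7 rises to a double bond, which leaves C7 as the middle carbon of an allene. At the saddle point the reacting atoms C2, C7, C6 and O3 form a ring of four atoms.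

That is what the structures tell us. Two things remain open. How high is the saddle point above the reactant? And how much does the answer depend on the level at which the energy is evaluated?

Before any energy, a convention: unless something else is named, an energy here is an electronic energy at B3LYP-D3(BJ)/def2-SVP in the gas phase, and a barrier is counted from the minimum at the reactant end of the path. That is also the level at which the saddle point and the minima on both sides were optimised; the other two levels are single points on those structures.

For the height of the climb, the barrier in electronic energy above the minimum at the reactant end of the path in the gas phase, always with the saddle point and the minima on both sides as optimised at B3LYP-D3(BJ)/def2-SVP, comes to 82.6 kcal/mol at B3LYP-D3(BJ)/def2-SVP, 85.2 kcal/mol at M06-2X/def2-TZVP and 85.5 kcal/mol at ωB97M-V/def2-TZVP.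

Now the differences, one level at a time. For the one, set against B3LYP-D3(BJ)/def2-SVP, M06-2X/def2-TZVP//B3LYP-D3(BJ)/def2-SVP raises the barrier, counted from the minimum at the reactant end of the path, by 2.6 kcal/mol, both in electronic energy in the gas phase. For the other, set against B3LYP-D3(BJ)/def2-SVP, ωB97M-V/def2-TZVP//B3LYP-D3(BJ)/def2-SVP raises the barrier, counted from the minimum at the reactant end of the path, by 2.9 kcal/mol, both in electronic energy in the gas phase.

What about the energy of the product against the reactant? At the geometry's own level the calculation finds a reaction energy in electronic energy between the minima at the two ends of the path at B3LYP-D3(BJ)/def2-SVP in the gas phase that comes to 47.3 kcal/mol. The next level yields a reaction energy in electronic energy between the minima at the two ends of the path at M06-2X/def2-TZVP//B3LYP-D3(BJ)/def2-SVP in the gas phase that comes to 44.6 kcal/mol. With the remaining level we have a reaction energy in electronic energy between the minima at the two ends of the path at ωB97M-V/def2-TZVP//B3LYP-D3(BJ)/def2-SVP in the gas phase that comes to 47.2 kcal/mol.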